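A: In `CO[C:6]1=[C:4](Cl)[C:9](=[O:2])[C:3](=[O:5])[O:1]1>>CO[C:6]([C:4](Cl)=[C:9]=[O:2])=[O:1].[C-:3]#[O+:5]`, which bonds have to be made and which have to be broken?

B: As drawn, from left to right, this step is a loss of carbon monoxide from a furan-2,3-dione to an alpha-oxoketene. Two bonds break, O1-C3 and C3-C9, and both are bonds of C3. No bond forms between two atoms that are unbonded on the left. The left side is one molecule, `CO[C:6]1=[C:4](Cl)[C:9](=[O:2])[C:3](=[O:5])[O:1]1`, with a five-membered ring of O1, C3, C9, C4 and C6. C3 is a lactone carbonyl carbon that carries O5, bonded to the ring oxygen O1 and to the ketone carbon C9, which carries O2. C4 bears a chlorine atom and C6 bears a methoxy group, and these two carbons share the ring's double bond. The right side holds two molecules. One is the open chain `CO[C:6](=[O:1])[C:4](Cl)=[C:9]=[O:2]`, in which O1-C6 rises to a double bond and C6 is now the carbonyl carbon of a methyl ester group. In that chain C4-C6 drops to a single bond, while C9-C4 rises to a double bond, and C9 stands in the ketene unit that runs from C4 to O2. The other molecule is `[C-:3]#[O+:5]`, made of C3 and O5 alone, and there C3-O5 rises to a triple bond, drawn with a formal negative charge on C3 and a formal positive charge on O5.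

A reaction energy here is the product side's energy less the reactant side's, taken between the separate, relaxed molecules of the two sides; geometries, harmonic frequencies and energies are all computed at B3LYP-D3(BJ)/def2-SVP in the gas phase; throughout this class one molecule becomes two; free energies are for ideal gases at 298.15 K, each species at 1 atm. This step has an electronic reaction energy of 12.9 kcal/mol; in free energy it stands at -2.2 kcal/mol: a correction of -15.1 kcal/mol. The entropy term alone comes to -12.8 kcal/mol: two molecules move and turn freely where one did, and what was vibration is now free motion; zero-point energy and thermal enthalpy make up the other -2.3 kcal/mol of the correction. Taking every class together, over 8,144 computed steps in which one molecule becomes two, none larger than 24 non-hydrogen atoms, the correction has a median of -15.1 kcal/mol, and four in five lie between -17.1 kcal/mol and -13.3 kcal/mol; a step of an unknown class can go by this: take 15.1 kcal/mol off its electronic reaction energy, give or take 2.0 kcal/mol. That margin comes from the steps counted, most of which lose a small molecule, and does not hold for every class: many steps that split a molecule take off about 18 kcal/mol. Set apart as this class, 350 counted steps show a median correction of -15.7 kcal/mol, with -16.2 kcal/mol to -14.9 kcal/mol for four in five; this step lies inside that range. The finer rule puts the reaction energy in free energy of a further step of the class at its electronic reaction energy less 15.7 kcal/mol, margin 0.8 kcal/mol (how far that range reaches from its median); a margin here is on the correction alone, not on the reaction energy's own accuracy. For this step the coarser estimate, -2.2 kcal/mol, meets the computed value to the tenth. Worked with the class's median, 12.9 kcal/mol less 15.7 kcal/mol comes to -2.8 kcal/mol, 0.6 kcal/mol from the computed -2.2 kcal/mol, inside the class's margin of 0.8 kcal/mol; on this step the rule by the count of molecules is the closer of the two.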